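The forecaster could see the structures and which bonds change, along with the level and the medium, and it could see no number of the calculation. The step as drawn is `C[n:4]1[n:9][n:1][c:6](-c2ccc(-c3ccc(Br)cc3)o2)[n:5]1>>C[N-:4][N+:5]#[C:6]c1ccc(-c2ccc(Br)cc2)o1.[N:9]#[N:1]`. As drawn, from left to right, this step is a loss of dinitrogen from a 2,5-disubstituted tetrazole to a nitrile imine.

The reactant holds a five-membered ring of four nitrogen atoms and one carbon atom. N4 carries the methyl group and is bonded to N5 and N9. N1 links N9 to C6, and N5 links C6 to N4. C6 carries a furan ring, and that furan bears a bromophenyl group at its other carbon next to oxygen. Two bonds break, C6-N1 and N4-N9. N9 and N1 leave as dinitrogen, while N4, N5 and C6 stay joined in a chain with the methyl group on one end and the furan on the other. The product as drawn has a negative charge on N4 and a positive charge on N5.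

How high should the climb be? The forecaster reasoned that the barrier would come from a contest between the ring that is given up and the triple bond that is gained. It thought that the conjugation of the new dipole with the furan and the aryl ring beyond it should also count. It expected the furan on C6 to lower the barrier somewhat. The forecaster judged that a tetrazole of this kind would need strong heating to expel dinitrogen.

Where on the path should the saddle point lie? The forecaster reasoned that the electronic energy should go uphill from the ring to the dipole and dinitrogen. It concluded that the transition state should be late, with both breaking bonds already stretched.

Which bond should be the longer there? The forecaster argued that C6-N1 should be the longer one because it would start near an aromatic length and furan conjugation would assist its cleavage. It reasoned that N4-N9 should be the shorter one because both its nitrogens would still be held by the developing triple bond and dipole.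

Now the calculation. Energies are given in electronic energy at ωB97M-V/def2-TZVP//B3LYP-D3(BJ)/def2-SVP in the gas phase, unless something else is named, and a barrier is counted from the reactant at its lowest located minimum. Between the two sides of the step stands a 25.2 kcal/mol reaction energy in electronic energy between the separate, relaxed molecules of the two sides at ωB97M-V/def2-TZVP//B3LYP-D3(BJ)/def2-SVP in the gas phase. Five methods can be applied to one set of structures before the height is settled. Keeping the structures of the saddle point and of the minima on both sides as B3LYP-D3(BJ)/def2-SVP gave them, the barrier in electronic energy above the reactant at its lowest located minimum in the gas phase is 43.6 kcal/mol at B3LYP-D3(BJ)/def2-SVP, 42.3 kcal/mol at B3LYP/6-31G(d), 50.8 kcal/mol at M06-2X/def2-TZVP, 52.6 kcal/mol at PBE0-D3(BJ)/def2-SVP and 51.6 kcal/mol at ωB97M-V/def2-TZVP. On the height, the blind forecast of 38.0 kcal/mol for the barrier in electronic energy above the reactant at its lowest located minimum at ωB97M-V/def2-TZVP//B3LYP-D3(BJ)/def2-SVP in the gas phase was 13.6 kcal/mol too low.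

The two ring bonds come next. The calculated geometry has C6-N1 measuring 1.36 Å at the reactant end of the path and C6-N1 measuring 1.81 Å at the transition state. The forecast of 2.05 Å for C6-N1 was 0.24 Å too long.

The nitrogen-nitrogen bond of the ring is the next to look at. The computed path has N4-N9 measuring 1.33 Å at the reactant end of the path and N4-N9 measuring 2.11 Å at the transition state. The forecast of 1.95 Å for N4-N9 was 0.16 Å too short. The guess that C6-N1 would be the longer of the two at the transition state does not hold: N4-N9 is the longer.

The remaining questions need a yardstick: the charges are IAO charges and the bond orders are of Wiberg's kind, in the IAO basis, at B3LYP-D3(BJ)/def2-SVP. Charge comes up atom by atom. The methyl-bearing end of the ring has N4 with a charge of 0.15 e at the reactant end of the path and N4 with a charge of -0.15 e at the transition state. The departing end has N1 with a charge of -0.22 e at the reactant end of the path and N1 with a charge of -0.07 e at the transition state.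

How far have the bonds come at the saddle point? The breaking pair stands at a bond order of 0.53 for C6-N1 and a bond order of 0.36 for N4-N9. Elsewhere in the ring the saddle point has a bond order of 1.81 for C6-N5, a bond order of 2.49 for N9-N1 and a bond order of 1.43 for N5-N4. C6-N1 has covered 60% of the way to its product bond order, and N4-N9 has covered 73% of the way to its product bond order. The two breaking bonds have made 66% of their change in bond order on average. The step shows a synchronicity of 0.91 at the transition state. Along the path the bonds change in one stage. On the place of the saddle point along the path, the blind forecast that the transition state would be late holds: the saddle point is late.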